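A forecaster of this step could see the structures, the bonds that change, the level and the medium, and it could see no number from the calculation. The step in question is `C[N:1]=[O:7].O=[C:3](O)[CH3:2]>>C[N:1]([O:7][C:3](=O)O)[CH3:2]`. Here partner A is `[CH3:2][C:3](=O)O`, which bears C2 and C3, and partner B is `C[N:1]=[O:7]`, which bears N1 and O7. C2 is the methyl carbon of partner A and C3 is its carboxyl carbon, joined to C2 by a single bond. N1 and O7 are the two ends of the nitrogen-oxygen double bond of partner B. In the drawn product C2 is bonded to N1 and C3 is bonded to O7. In the same step N1-C2 forms, O7-C3 forms, C2-C3 breaks and N1-O7 drops to a single bond.

The forecaster reasoned that a strong, non-polar carbon-carbon bond would have to break. It judged that adding a single bond across a double bond through four centres would be electronically disfavoured and costly. It argued that the methyl group would have no lone pair or pi system to support a bridged position between C3 and N1. The forecaster expected only slight help from polarization. It pictured the methyl group travelling as a nearly neutral fragment through a tight ring of four atoms. The forecaster concluded that the step would be very costly and committed to a figure for the barrier. The forecaster pictured a compact transition state. It expected C2-C3 to be clearly stretched and the forming N1-C2 bond to be somewhat longer. The forecaster reasoned that bond breaking and bond making would be roughly balanced and that the overall reaction would be neither strongly exothermic nor strongly endothermic. It concluded that the transition state would be central.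

The calculation locates a saddle point with a single imaginary frequency of 1063i cm-1, and the path runs in one stage. At this saddle point the reacting atoms form a ring of four atoms. In the motion across it, of the stretching of the three forming and breaking bonds in the imaginary mode, C2-C3 makes up 45%, and of the stretching of the three forming and breaking bonds in the imaginary mode, O7-C3 makes up 42%. The remaining bond completes the count: of the stretching of the three forming and breaking bonds in the imaginary mode, N1-C2 makes up 13%.

The energies come next. Energies are given in electronic energy at ωB97M-V/def2-TZVP//B3LYP-D3(BJ)/def2-SVP in the gas phase, unless something else is named, and a barrier is counted from the complex of the two partners. Between the two ends of the path lies a reaction energy in electronic energy between the minima at the two ends of the path at ωB97M-V/def2-TZVP//B3LYP-D3(BJ)/def2-SVP in the gas phase that comes to -20.1 kcal/mol. At this level the reaction is more exothermic than the forecaster expected. The breakdown of the climb starts from an 87.8 kcal/mol barrier in electronic energy above the separated molecules at B3LYP-D3(BJ)/def2-SVP in the gas phase. Broken down by partner, the 64.1 kcal/mol of electronic energy to distort partner A, the 12.3 kcal/mol of electronic energy to distort partner B and the electronic interaction energy of 11.4 kcal/mol between them add up to the barrier of 87.8 kcal/mol in electronic energy above the separated molecules at B3LYP-D3(BJ)/def2-SVP in the gas phase. Of the two distortions, the electronic distortion energy of partner B at B3LYP-D3(BJ)/def2-SVP in the gas phase, 12.3 kcal/mol, is smaller than that of partner A, 64.1 kcal/mol. For the step as a whole the calculation gives a 94.4 kcal/mol barrier in electronic energy above the complex of the two partners at ωB97M-V/def2-TZVP//B3LYP-D3(BJ)/def2-SVP in the gas phase. The blind forecast of 65.0 kcal/mol for the barrier in electronic energy above the complex of the two partners at ωB97M-V/def2-TZVP//B3LYP-D3(BJ)/def2-SVP in the gas phase was 29.4 kcal/mol too low.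

The geometry of the ring comes next. The path carries N1 and C2 through N1-C2 at 2.05 Å at the transition state to N1-C2 at 1.45 Å at the product end of the path. The blind forecast of 2.15 Å for N1-C2 at the transition state was 0.10 Å too long, which counts as a hit. The atoms C2 and C3 start from C2-C3 at 1.51 Å at the reactant end of the path and reach C2-C3 at 1.98 Å at the transition state. The forecast of 2.05 Å for C2-C3 was 0.07 Å too long, which counts as a hit. The pair O7 and C3 passes through O7-C3 at 1.82 Å on the way to O7-C3 at 1.37 Å at the product end of the path.

The frontier orbitals of the separate partners include the HOMO of partner A at -7.5 eV at B3LYP-D3(BJ)/def2-SVP and the LUMO of partner B at -2.3 eV at B3LYP-D3(BJ)/def2-SVP. Of the two possible pairings, the gap from the HOMO of partner A to the LUMO of partner B at B3LYP-D3(BJ)/def2-SVP, 5.2 eV, is smaller than the gap from the HOMO of partner B to the LUMO of partner A at B3LYP-D3(BJ)/def2-SVP, 6.3 eV. By bond order is meant the Wiberg bond order in the IAO basis, by charge the IAO charge, at B3LYP-D3(BJ)/def2-SVP. Between the partners, partner A has given up 0.20 e of charge at the transition state, and partner B has taken up 0.20 e of charge at the transition state. Atom O7 goes from -0.26 e on O7 at the reactant end of the path to -0.43 e on O7 at the transition state, and atom C3 goes from 0.53 e on C3 at the reactant end of the path to 0.61 e on C3 at the transition state.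

How far have the bonds come? The saddle point has an N1-C2 bond order of 0.42, an O7-C3 bond order of 0.36 and a C2-C3 bond order of 0.41. Beside these stands an N1-O7 bond order of 1.21. For the two forming bonds, N1-C2 has covered 41% of the way to its product bond order, and O7-C3 has covered 35% of the way to its product bond order. For the bond that breaks, C2-C3 has covered 58% of the way to its product bond order. Between two of them, C2-C3 is further along than O7-C3 at the transition state. On average the three forming and breaking bonds stand at 45% of their change in bond order at the transition state, and the step has a synchronicity of 0.85 at the transition state. On the place of the saddle point along the path: the blind forecast that the transition state would be central holds: the transition state is central.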